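On the left of `C/[N:6]=[C:9](\C)[O:5][C:2](=O)c1ccccc1Cl>>C[N:6]([C:9](C)=[O:5])[C:2](=O)c1ccccc1Cl`, a methyl group sits on N6, a second methyl group sits on C9, and an ortho-chlorobenzoyl group sits on O5 through its carbonyl carbon C2. As drawn, from left to right, this step is a Mumm rearrangement. The left-hand molecule is an open chain carrying one benzene ring: N6 and C9 share a double bond, and O5 bridges C9 and the acyl carbon C2. The chlorine stands on the ring carbon next to the one bonded to C2. The right-hand molecule is an imide, an isomer of the left-hand one, in which N6 bears its methyl group and two acyl groups: an acetyl group with C9 as carbonyl carbon, and the ortho-chlorobenzoyl group with C2 as carbonyl carbon. One bond is new on the product side, N6-C2, and one is gone, O5-C2. On the left C2 stands at the O5 end of the three-atom unit N6, C9, O5; on the right it stands at the N6 end. C9-O5 rises to a double bond, and O5 becomes the carbonyl oxygen of the acetyl group, bonded to C9 alone. C9-N6 drops to a single bond. The class is one in which one molecule becomes another; both reaction energies are differences between the reactant and the product, each at its lowest located minimum, product side less reactant side; the level is B3LYP-D3(BJ)/def2-SVP in the gas phase, for geometries and harmonic frequencies too; free energies are for ideal gases at 298.15 K, each species at 1 atm. A correction of +1.7 kcal/mol leads from this step's reaction energy of -20.5 kcal/mol in electronic energy to -18.8 kcal/mol in free energy. The number of molecules stays the same, so translation and nearly all rotation carry over: the entropy term alone comes to +1.1 kcal/mol; the remaining +0.6 kcal/mol of the correction comes from zero-point energy and thermal enthalpy. Across all classes, over 14,077 computed steps in which one molecule becomes another (none larger than 26 non-hydrogen atoms), the correction has a median of 0.0 kcal/mol, and four in five lie between -1.7 kcal/mol and +2.8 kcal/mol; so a step of no known class is estimated by its electronic reaction energy unchanged, with 2.8 kcal/mol as the margin. Among 147 counted steps of this class the median correction is +1.7 kcal/mol; +1.0 kcal/mol to +2.3 kcal/mol holds four in five; the step told here stands inside that range. The finer rule puts the reaction energy in free energy of a further step of the class at its electronic reaction energy plus 1.7 kcal/mol, margin 0.7 kcal/mol, that range's farthest reach from its median; both margins are on the correction between the two kinds of energy, neither on the level's own error. This step by the coarser rule: -20.5 kcal/mol unchanged, against -18.8 kcal/mol from the calculation, a gap of 1.7 kcal/mol, inside that rule's margin of 2.8 kcal/mol. With the class's median, -20.5 kcal/mol plus 1.7 kcal/mol, the estimate for this step, -18.8 kcal/mol, meets the computed value to the tenth; on this step the class's rule is the closer of the two.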